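I start with what is drawn. The diene is `CC/[CH:4]=[CH:3]/[CH:1]=[CH2:9]`. C4 carries an ethyl group, and C9 is a bare methylene end. The other partner is `NC(=O)[CH:2]=[CH2:8]`. C2 carries the primary amide group, and C8 is again a methylene end. The product is `CC[C@H:4]1[CH:3]=[CH:1][CH2:9][CH2:8][C@H:2]1C(N)=O`, a six-membered ring with the ethyl group and the amide group on neighbouring carbons.

I go through the bonds. C9-C8 forms. C4-C2 forms. C1-C3 rises to a double bond. C9-C1 drops to a single bond, C3-C4 drops to a single bond, and C8-C2 drops to a single bond. At the saddle point the reacting atoms form a ring of six atoms, the diene is s-cis, and the approach is endo.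

How high is the barrier? Which number do I mean when I say that? I need a convention before any energy. I fix it now: what follows is electronic energy at ωB97M-V/def2-TZVP on geometries from B3LYP-D3(BJ)/def2-SVP in the gas phase wherever nothing else is named, with each barrier counted from the separated molecules.

On that footing the climb comes out as a 17.1 kcal/mol barrier in electronic energy above the separated molecules at ωB97M-V/def2-TZVP//B3LYP-D3(BJ)/def2-SVP in the gas phase.

Now I change the kind of energy, one move at a time. With zero-point energy I get a 19.1 kcal/mol barrier in electronic energy with zero-point energy above the separated molecules at ωB97M-V/def2-TZVP//B3LYP-D3(BJ)/def2-SVP in the gas phase. The enthalpy comes next, with an 18.2 kcal/mol barrier in enthalpy above the separated molecules at ωB97M-V/def2-TZVP//B3LYP-D3(BJ)/def2-SVP in the gas phase. Then the free energy, and the computed value is a 32.3 kcal/mol barrier in free energy (harmonic, 1 atm) above the separated molecules at ωB97M-V/def2-TZVP//B3LYP-D3(BJ)/def2-SVP in the gas phase. For the size of that move, going from electronic energy to free energy (harmonic, 1 atm) at B3LYP-D3(BJ)/def2-SVP in the gas phase raises the barrier, counted from the separated molecules, by 15.2 kcal/mol. How do the low modes count? Treated the other way, they leave a 32.9 kcal/mol barrier in free energy (low modes after Grimme, 1 atm) above the separated molecules at ωB97M-V/def2-TZVP//B3LYP-D3(BJ)/def2-SVP in the gas phase.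

One term I spell out for myself. The standard state of a free energy for dissolved species is the reference concentration, one mole per litre, at which every species is counted, in place of the reference pressure of an ideal gas. I will come back to that number at the end.

Next, the level of theory. Same geometries, other functionals and basis sets: with the saddle point and the minima on both sides kept as optimised at B3LYP-D3(BJ)/def2-SVP, the barrier in electronic energy above the separated molecules in the gas phase comes to 10.2 kcal/mol at B3LYP-D3(BJ)/def2-SVP, 8.6 kcal/mol at PBE0-D3(BJ)/def2-SVP, 11.6 kcal/mol at PBE0-D3(BJ)/def2-TZVP, 14.3 kcal/mol at ωB97X-D/def2-SVP and 17.1 kcal/mol at ωB97M-V/def2-TZVP. Against the level of the geometry I note each shift. In electronic energy in the gas phase, the change from B3LYP-D3(BJ)/def2-SVP to PBE0-D3(BJ)/def2-SVP//B3LYP-D3(BJ)/def2-SVP lowers the barrier, counted from the separated molecules, by 1.5 kcal/mol. In electronic energy in the gas phase, the change from B3LYP-D3(BJ)/def2-SVP to PBE0-D3(BJ)/def2-TZVP//B3LYP-D3(BJ)/def2-SVP raises the barrier, counted from the separated molecules, by 1.5 kcal/mol. In electronic energy in the gas phase, the change from B3LYP-D3(BJ)/def2-SVP to ωB97X-D/def2-SVP//B3LYP-D3(BJ)/def2-SVP raises the barrier, counted from the separated molecules, by 4.1 kcal/mol.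

Then the medium. Going from the gas phase to a conductor-like polarizable continuum model of toluene at B3LYP-D3(BJ)/def2-SVP, in electronic energy, moves the barrier, counted from the separated molecules, by 0.7 kcal/mol, which counts as about the same. Going from the gas phase to the SMD (solvation model based on density) continuum model of toluene at B3LYP-D3(BJ)/def2-SVP, in electronic energy, moves the barrier, counted from the separated molecules, by 1.0 kcal/mol, which counts as about the same. Going from the gas phase to a conductor-like polarizable continuum model of acetonitrile at B3LYP-D3(BJ)/def2-SVP, in electronic energy, raises the barrier, counted from the separated molecules, by 1.1 kcal/mol.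

I return to the standard state, and the calculation gives a 31.0 kcal/mol barrier in free energy (low modes after Grimme, 1 M) above the separated molecules at ωB97M-V/def2-TZVP//B3LYP-D3(BJ)/def2-SVP in the gas phase.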